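Bonds to make in `C[C:4](=[O:1])[CH:10]=[C:8]=[O:9].N#Cc1cccc([CH:7]=[O:3])c1>>C[C:4]1=[CH:10][C:8](=[O:9])[O:3][C@H:7](c2cccc(C#N)c2)[O:1]1`: O1-C7 and C8-O3. No bond breaks outright as drawn, but the electrons have to move all the way round. C7-O3 drops to a single bond, O1-C4 drops to a single bond, C10-C8 drops to a single bond, and C4-C10 rises to a double bond. C8-O9 is drawn double on both sides. In the product, C7 carries its hydrogen, its group and the two oxygens O1 and O3, while C4 keeps its methyl group.

That drawing has the 3-cyanophenyl group on C7. The second reaction uses the same partner `C[C:4](=[O:1])[CH:10]=[C:8]=[O:9]`, but the aldehyde is now `[O:3]=[CH:7]C1CCC1`, with a cyclobutyl group on C7, and it gives `C[C:4]1=[CH:10][C:8](=[O:9])[O:3][C@H:7](C2CCC2)[O:1]1`. Every reacting atom keeps its label. The change therefore sits directly on an atom that gains a bond, namely C7 in O1-C7. O3, the atom that C8 has to reach, is the next atom along.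

Swapping one aldehyde for another is an everyday move, and it raises a few plain questions. How high is the barrier with each group? Does the swap touch only O1-C7, or does it reach C8-O3 as well? How evenly do the two bonds come in, and where does each reaction end?

Barriers are counted from the separated molecules; unless something else is named they are given in electronic energy, in the gas phase, at ωB97M-V/def2-TZVP//B3LYP-D3(BJ)/def2-SVP. In the calculation, going from the 3-cyanophenyl member to the cyclobutyl member lowers the barrier in electronic energy above the separated molecules at ωB97M-V/def2-TZVP//B3LYP-D3(BJ)/def2-SVP in the gas phase by 2.0 kcal/mol, from 3.6 kcal/mol to 1.6 kcal/mol.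

Now for the transition states. For how far each bond has come, the bond orders are of Wiberg's kind, in the IAO basis, at B3LYP-D3(BJ)/def2-SVP. To begin with the overall position on the path, the transition state is early in both members. Start at the carbon that carries the change, with the new bond to O1, where the share of its change in bond order that O1-C7 has made at the transition state of the cyclobutyl member, 10%, is smaller than that at the transition state of the 3-cyanophenyl member, 16%. Then go across the aldehyde to its oxygen, where the share of its change in bond order that C8-O3 has made at the transition state of the 3-cyanophenyl member, 25%, is larger than that at the transition state of the cyclobutyl member, 18%. For the pair of new bonds, the mean share of their change in bond order that the two forming bonds have made at the transition state of the cyclobutyl member, 14%, is smaller than that at the transition state of the 3-cyanophenyl member, 21%.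

How evenly do the two bonds move? On that count, the synchronicity at the transition state of the cyclobutyl member, 0.73, is smaller than that at the transition state of the 3-cyanophenyl member, 0.79.

Where does each reaction end? At the product side, the reaction energy in electronic energy between the separate, relaxed molecules of the two sides at ωB97M-V/def2-TZVP//B3LYP-D3(BJ)/def2-SVP in the gas phase for the 3-cyanophenyl member, -28.7 kcal/mol, is higher than that for the cyclobutyl member, -34.0 kcal/mol.

Back to the two barriers: the barrier in electronic energy above the separated molecules at B3LYP-D3(BJ)/def2-SVP in the gas phase for the cyclobutyl member, -3.7 kcal/mol, is lower than that for the 3-cyanophenyl member, -2.0 kcal/mol.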